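The forecaster had the structures, the list of changing bonds, the level and the medium in front of it. It had no energy, no length at the saddle point and no charge. The reaction as drawn is `CC(C)O[C:5]1=[CH:4][C@H:7]([SiH3:2])[CH:6]=[CH:3]1>>CC(C)O[C:5]1=[CH:3][C@@H:6]([SiH3:2])[CH:7]=[CH:4]1`.

As drawn, from left to right, this step is a [1,5]-sigmatropic shift of a silyl group around a cyclopentadiene ring.

The ring has five carbons. In the reactant, C7 carries the silyl group and stands between C4 and C6, while C5 carries the isopropoxy group through its oxygen and stands between C3 and C4. The ring double bonds are C5-C4 and C6-C3. In the product the silyl group sits on C6, and the double bonds have moved. Si2-C6 forms and Si2-C7 breaks in the same step. C7-C4 and C3-C5 rise to double bonds, and C6-C3 and C5-C4 drop to single bonds.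

What should the transition state look like? The forecaster pictured the silicon atom bridging C6 and C7, with its two partial bonds shared out evenly. It reasoned that the pi system of the ring would spread over all the ring carbons. The forecaster argued that an isopropoxy group two bonds away from both C7 and C6 would leave the two ends of the path close in energy. The saddle point should then lie squarely between the two ends.

How long should the two bonds to silicon be at that point? Each partial bond should be stretched beyond a normal silicon-carbon single bond, and the two should be almost equal. The breaking bond to C7 should be very slightly shorter than the forming bond to C6, on the forecaster's mistaken premise that the alkoxy position would introduce a small asymmetry; C5 is placed symmetrically with respect to C6 and C7, so only conformation could do that.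

How high should the barrier be? The forecaster thought the alkoxy group would donate electrons into the diene. It reasoned that this would stabilise the partly cationic ring it mistakenly expected while silicon is detaching; silicon is more electropositive than carbon, which makes the ring partly anionic instead. It concluded that the barrier would lie somewhat below that of the unsubstituted ring.

The height of the climb can be settled now. The level is ωB97M-V/def2-TZVP//B3LYP-D3(BJ)/def2-SVP in the gas phase and the energies are given in free energy (low modes after Grimme, 1 atm), unless something else is named; a barrier is counted from the minimum at the reactant end of the path. For this shift the calculation gives a barrier in free energy (low modes after Grimme, 1 atm) above the minimum at the reactant end of the path at ωB97M-V/def2-TZVP//B3LYP-D3(BJ)/def2-SVP in the gas phase that comes to 13.2 kcal/mol. The blind forecast of 13.5 kcal/mol for the barrier in free energy (low modes after Grimme, 1 atm) above the minimum at the reactant end of the path at ωB97M-V/def2-TZVP//B3LYP-D3(BJ)/def2-SVP in the gas phase was 0.3 kcal/mol too high, which counts as a hit. For the step as a whole, the computed profile has a reaction energy of -2.3 kcal/mol in free energy (low modes after Grimme, 1 atm) between the minima at the two ends of the path at ωB97M-V/def2-TZVP//B3LYP-D3(BJ)/def2-SVP in the gas phase.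

The breaking bond is the next question. The optimised reactant has Si2-C7 measuring 1.92 Å at the reactant end of the path. The path then passes through Si2-C7 measuring 2.15 Å at the transition state. The forecast of 2.23 Å for Si2-C7 was 0.08 Å too long, which counts as a hit.

The forming bond is settled in the same way. The saddle point structure has Si2-C6 measuring 2.17 Å. The forecast of 2.25 Å for Si2-C6 was 0.08 Å too long, which counts as a hit. The path ends with Si2-C6 measuring 1.91 Å at the product end of the path.

What remains is the electronic picture of the saddle point and its place along the path. Bond orders are Wiberg bond orders in the IAO basis and charges are IAO charges, at B3LYP-D3(BJ)/def2-SVP. The two bonds to silicon come out with an Si2-C6 bond order of 0.43 at the transition state and an Si2-C7 bond order of 0.44. In the ring, the calculation has a C7-C4 bond order of 1.33 and a C3-C5 bond order of 1.37. Beside them stand a C6-C3 bond order of 1.33 and a C5-C4 bond order of 1.37.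

The charges come next, each atom beside itself. The silicon atom carries 0.65 e on Si2 at the reactant end of the path and 0.66 e on Si2 at the transition state. The ring carbon that starts out bonded to silicon has -0.35 e on C7 at the reactant end of the path and -0.24 e on C7 at the transition state. Its neighbour on the receiving side has -0.15 e on C6 at the reactant end of the path and -0.23 e on C6 at the transition state.

The last question is where the saddle point stands. The path runs in one stage. Si2-C6 has covered 49% of the way to its product bond order at the transition state. Si2-C7 has covered 48% of the way to its product bond order. The two forming and breaking bonds have made 48% of their change in bond order on average. As to its position between the two ends, the blind forecast that the transition state would be central holds: the saddle point is central.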